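In `CS[C:4](=[S:3])[O:8][C:6]1([CH:7](C)C)CCC1>>CS[C:4]([SH:3])=[O:8].C[C:7](C)=[C:6]1CCC1`, C6 is a carbon of a four-membered ring. It carries O8 and an isopropyl group. C7 is the methine carbon of that isopropyl group, with two methyl groups and H7 on it. O8 is bonded to C4, which also bears the thione sulfur S3 and a methylthio group.

The step drawn here, read from left to right, is a Chugaev elimination.

Reading the drawing across, H7-S3 forms, H7-C7 breaks and C6-O8 breaks. C7-C6 rises to a double bond, O8-C4 rises to a double bond, and C4-S3 drops to a single bond. The reacting atoms form a ring of six atoms at the transition state. The two products are `CSC(=O)S` and the alkene `CC(C)=C1CCC1`.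

The forecaster reasoned that positive charge could build on C6 as C6-O8 stretched, stabilised by three alkyl arms. The forecaster thought the tetrasubstituted double bond should already help at the transition state. The forecaster judged that the four-membered ring would add a small cost. The forecaster concluded that the barrier should be on the low side for this class of step. The forecaster argued that swapping a carbon-sulfur double bond for a stronger carbon-oxygen double bond would largely pay for the bonds given up. It expected the electronic energy to end slightly below the start.

As the footing for the figures ahead, unless something else is named, barriers are counted from the reactant at its lowest located minimum and given in electronic energy, in the gas phase, at ωB97M-V/def2-TZVP//B3LYP-D3(BJ)/def2-SVP. The saddle point stands at a barrier that comes to 36.8 kcal/mol in electronic energy above the reactant at its lowest located minimum at ωB97M-V/def2-TZVP//B3LYP-D3(BJ)/def2-SVP in the gas phase. On that height, the blind forecast of 31.0 kcal/mol for the barrier in electronic energy above the reactant at its lowest located minimum at ωB97M-V/def2-TZVP//B3LYP-D3(BJ)/def2-SVP in the gas phase came out 5.8 kcal/mol too low.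

Next come the other kinds of energy for this same saddle point. Zero-point energy is the vibrational energy a molecule keeps even at absolute zero. With that term included, the calculation has a barrier that comes to 32.8 kcal/mol in electronic energy with zero-point energy above the reactant at its lowest located minimum at ωB97M-V/def2-TZVP//B3LYP-D3(BJ)/def2-SVP in the gas phase. The barrier, counted from the reactant at its lowest located minimum, falls by 4.0 kcal/mol when electronic energy with zero-point energy takes the place of electronic energy at B3LYP-D3(BJ)/def2-SVP in the gas phase. Enthalpy comes next, with a barrier that comes to 33.1 kcal/mol in enthalpy above the reactant at its lowest located minimum at ωB97M-V/def2-TZVP//B3LYP-D3(BJ)/def2-SVP in the gas phase. The barrier, counted from the reactant at its lowest located minimum, falls by 3.7 kcal/mol when enthalpy takes the place of electronic energy at B3LYP-D3(BJ)/def2-SVP in the gas phase. Free energy brings a barrier that comes to 31.9 kcal/mol in free energy (harmonic, 1 atm) above the reactant at its lowest located minimum at ωB97M-V/def2-TZVP//B3LYP-D3(BJ)/def2-SVP in the gas phase. The barrier, counted from the reactant at its lowest located minimum, falls by 4.9 kcal/mol when free energy (harmonic, 1 atm) takes the place of electronic energy at B3LYP-D3(BJ)/def2-SVP in the gas phase. A different treatment of the low modes gives a barrier that comes to 32.2 kcal/mol in free energy (low modes after Grimme, 1 atm) above the reactant at its lowest located minimum at ωB97M-V/def2-TZVP//B3LYP-D3(BJ)/def2-SVP in the gas phase. The other standard state needs two entries. The harmonic treatment has a barrier that comes to 31.9 kcal/mol in free energy (harmonic, 1 M) above the reactant at its lowest located minimum at ωB97M-V/def2-TZVP//B3LYP-D3(BJ)/def2-SVP in the gas phase, and the low-mode treatment has a barrier that comes to 32.2 kcal/mol in free energy (low modes after Grimme, 1 M) above the reactant at its lowest located minimum at ωB97M-V/def2-TZVP//B3LYP-D3(BJ)/def2-SVP in the gas phase.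

Now keep the geometries and swap the method. On the geometries optimised at B3LYP-D3(BJ)/def2-SVP, the saddle point's and those of the minima on both sides, the barrier in electronic energy above the reactant at its lowest located minimum in the gas phase comes to 30.9 kcal/mol at B3LYP-D3(BJ)/def2-SVP, 33.5 kcal/mol at PBE0-D3(BJ)/def2-SVP, 34.3 kcal/mol at ωB97X-D/6-311+G(d,p), 37.3 kcal/mol at ωB97X-D/def2-SVP and 36.8 kcal/mol at ωB97M-V/def2-TZVP. The gaps can be read one at a time. With B3LYP-D3(BJ)/def2-SVP as the reference, PBE0-D3(BJ)/def2-SVP//B3LYP-D3(BJ)/def2-SVP gives a barrier, counted from the reactant at its lowest located minimum, that is 2.6 kcal/mol higher, in electronic energy in the gas phase. Next, with B3LYP-D3(BJ)/def2-SVP as the reference, ωB97X-D/6-311+G(d,p)//B3LYP-D3(BJ)/def2-SVP gives a barrier, counted from the reactant at its lowest located minimum, that is 3.4 kcal/mol higher, in electronic energy in the gas phase. Then, with B3LYP-D3(BJ)/def2-SVP as the reference, ωB97X-D/def2-SVP//B3LYP-D3(BJ)/def2-SVP gives a barrier, counted from the reactant at its lowest located minimum, that is 6.4 kcal/mol higher, in electronic energy in the gas phase.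

The step ends with an 8.6 kcal/mol reaction energy in electronic energy between the minima at the two ends of the path at ωB97M-V/def2-TZVP//B3LYP-D3(BJ)/def2-SVP in the gas phase. The geometry's own level has a 6.7 kcal/mol reaction energy in electronic energy between the minima at the two ends of the path at B3LYP-D3(BJ)/def2-SVP in the gas phase. Taken apart, the molecules give a 12.6 kcal/mol reaction energy in electronic energy between the separate, relaxed molecules of the two sides at ωB97M-V/def2-TZVP//B3LYP-D3(BJ)/def2-SVP in the gas phase. The blind forecast of -4.0 kcal/mol for the reaction energy in electronic energy between the separate, relaxed molecules of the two sides at ωB97M-V/def2-TZVP//B3LYP-D3(BJ)/def2-SVP in the gas phase came out 16.6 kcal/mol too low.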